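What sits at the atoms that react here, and which bonds change between the two sides?

Let us take the drawing atom by atom: `C[C:8]1=[C:3](c2ccc([N+](=O)[O-])cc2)[CH2:6][CH:4]=[CH:1][CH2:5]1>>C[c:8]1[c:3](-c2ccc([N+](=O)[O-])cc2)[cH:6][cH:4][cH:1][cH:5]1.[H][H]`.

The step drawn here, read from left to right, is a loss of dihydrogen from a cyclohexa-1,4-diene to an arene.

The reacting atoms are C6 and C5, and each is a methylene carbon of the ring. C6 carries H6 and a further hydrogen, and its ring neighbours are C3 and C4. C3 bears a phenyl ring whose nitro group stands para to the point of attachment. C5 carries H5 and a further hydrogen, and its ring neighbours are C8 and C1. C8 bears the methyl group. C4 and C1 carry one hydrogen each.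

Now look at the whole reactant, `C[C:8]1=[C:3](c2ccc([N+](=O)[O-])cc2)[CH2:6][CH:4]=[CH:1][CH2:5]1`. It is built on a six-membered carbon ring. Within that ring, C3-C8 and C1-C4 are drawn double, while C6-C3, C6-C4, C8-C5 and C5-C1 are drawn single. C6 and C5 stand opposite each other across the ring, and H6 and H5 start out on these two separate carbons.

On the other side stand two molecules. One is the arene `C[c:8]1[cH:5][cH:1][cH:4][cH:6][c:3]1-c1ccc([N+](=O)[O-])cc1`, a benzene ring with the methyl group on C8 and the nitrophenyl group on the neighbouring C3. Each of the ring bonds just named belongs to this arene, where C6 and C5 carry one hydrogen each. The other molecule is dihydrogen, `[H][H]`. Its H6-H5 bond is the new bond of the step. The bonds that are gone are H6-C6 and C5-H5.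

All energies are electronic energies in the gas phase; only the level of the energy changes: the geometries are those of B3LYP-D3(BJ)/def2-SVP; reaction energies are differences between the separate, relaxed molecules of the two sides. This step's reaction energy is -0.9 kcal/mol at B3LYP-D3(BJ)/def2-SVP and -2.8 kcal/mol at B3LYP-D3(BJ)/def2-TZVP; that is a shift of -1.9 kcal/mol. Over 117 counted steps of this class, the shift has a median of -1.9 kcal/mol, eight of ten from -2.1 kcal/mol to -1.6 kcal/mol; among those counted, this step lies inside that span. With a further step of this class in hand, take 1.9 kcal/mol off the value at B3LYP-D3(BJ)/def2-SVP, and the result estimates its reaction energy at B3LYP-D3(BJ)/def2-TZVP, give or take 0.3 kcal/mol, as far as that span reaches from the median; the margin is on the shift between the two levels alone, not on how accurate either level is. Worked on this step, -0.9 kcal/mol less 1.9 kcal/mol makes -2.8 kcal/mol: the value at B3LYP-D3(BJ)/def2-TZVP, to the tenth.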